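A: Take `CCC(=O)[C:3]1=[CH:6][C@@H:5]2CC[C@H:8]1[C:9]2=[O:2]>>CCC(=O)[C:3]1=[CH:8]CC[CH:5]=[CH:6]1.[C-:9]#[O+:2]`. The propanoyl group sits on C3, C3 is doubly bonded to C6, and C6 carries a hydrogen.

B: And the two bridgeheads?

A: C5 is bonded to C6 and C8 is bonded to C3, so C8 stands next to the carbon with the propanoyl group and C5 stands next to the carbon with the hydrogen. Each bridgehead bears a hydrogen of its own, and two methylene groups link them on the far path round the ring.

B: What holds the ring carbonyl in place?

A: C9 is a one-atom bridge between C5 and C8, doubly bonded to O2, and those two bridgeheads are its only carbon neighbours.

B: Count the rings for me.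

A: The reactant has a six-membered ring of carbon atoms, and the carbonyl carbon spans it between opposite positions, which gives two five-membered rings as well.

B: What leaves?

A: C9 and O2 leave as carbon monoxide, `[C-:9]#[O+:2]`. C5-C9 and C8-C9 break.

B: And what becomes of the ring carbons that lose the bridge?

A: C5-C6 rises to a double bond and C3-C8 rises to a double bond, while C6-C3 drops to a single bond. The product `CCC(=O)[C:3]1=[CH:8]CC[CH:5]=[CH:6]1` keeps the six-membered ring, with the propanoyl group still on C3.

B: Does the departing carbonyl change as well?

A: C9-O2 is drawn double in the reactant and triple in carbon monoxide. No bond of the propanoyl group changes. C5 and C8 are stereocentres as drawn in the reactant, and the product has none.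

B: How high is this step?

A: Each number in a solvent rests on single points at the gas-phase geometries, in electronic energy at B3LYP-D3(BJ)/def2-SVP, and is set against the gas phase; the barrier is counted from the minimum at the reactant end of the path; up to 0.5 kcal/mol counts as about the same.

B: The calculation gives a barrier of 32.8 kcal/mol in the gas phase for this loss of carbon monoxide.

A: For acetonitrile, the conductor-like model raises the barrier by 1.8 kcal/mol; SMD raises it by 2.9 kcal/mol.

B: For toluene, the conductor-like model raises the barrier by 1.0 kcal/mol; SMD raises it by 2.0 kcal/mol.

A: Acetonitrile leaves the barrier 0.8 kcal/mol above where toluene leaves it, both in the conductor-like model.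

B: Charges are IAO charges.

A: The labelled atoms are the ring carbons C3, C5, C6 and C8, the bridging carbonyl carbon C9 and its oxygen O2; at them C5-C9 and C8-C9 break, C5-C6 rises to a double bond, C3-C8 rises to a double bond, C6-C3 drops to a single bond, and C9-O2 ends as the triple bond of carbon monoxide.

B: At the transition state the labelled atoms bear 0.42 e less charge, signs aside, than at the reactant end of the path.

A: Take 100 steps computed alike whose labelled atoms bear over 0.10 e less charge, signs aside, at the transition state: acetonitrile in the conductor-like model lowers the barrier in 31 of them, leaves it about the same in 36 and raises it in 33; this step is among the 33 with the higher barrier; in SMD acetonitrile raises this step's barrier.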